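In `O=Cc1cccc([C:8]#[N+:2][S-:6])c1.Br[C:5]#[CH:9]>>O=Cc1cccc(-[c:8]2[n:2][s:6][c:5](Br)[cH:9]2)c1`, C8 bears a benzene ring with a formyl group in the meta position, N2 sits between C8 and S6, C5 bears bromine and C9 bears hydrogen. As drawn, from left to right, this step is a 1,3-dipolar cycloaddition of a nitrile sulfide to an alkyne. C8-C9 and S6-C5 are the two new bonds. The drawn product holds a five-membered ring in which sulfur and nitrogen are neighbours.

From the structures alone, one would look first at the dipole. The forecaster reasoned that a nitrile sulfide was a high-energy dipole with a soft, weakly held sulfur end. The forecaster expected a small frontier-orbital gap with the alkyne. The forecaster judged the meta formyl group too remote to do much. The forecaster pictured an early transition state. The forecaster concluded that these features would keep the barrier down. For the other end of the path, the forecaster reasoned that an alkyne pi bond and a weakly bound dipole would be traded for two new bonds and an aromatic ring. The forecaster expected that trade to release energy.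

For the numbers that follow, the level is ωB97M-V/def2-TZVP//B3LYP-D3(BJ)/def2-SVP in the gas phase and the energies are given in electronic energy, unless something else is named; a barrier is counted from the separated molecules. The step faces a barrier of 11.8 kcal/mol in electronic energy above the separated molecules at ωB97M-V/def2-TZVP//B3LYP-D3(BJ)/def2-SVP in the gas phase. For this saddle point, the blind forecast of 10.0 kcal/mol for the barrier in electronic energy above the separated molecules at ωB97M-V/def2-TZVP//B3LYP-D3(BJ)/def2-SVP in the gas phase lies 1.8 kcal/mol under the calculated value and counts as a hit.

The same saddle point can be quoted in other kinds of energy. The first in line gives a barrier of 12.0 kcal/mol in electronic energy with zero-point energy above the separated molecules at ωB97M-V/def2-TZVP//B3LYP-D3(BJ)/def2-SVP in the gas phase. The enthalpy of activation is the difference in enthalpy between the saddle point and the separated molecules, which brings in the zero-point and thermal energies and the pressure-volume term. For this step the calculation yields a barrier of 11.7 kcal/mol in enthalpy above the separated molecules at ωB97M-V/def2-TZVP//B3LYP-D3(BJ)/def2-SVP in the gas phase. The next kind of energy brings a barrier of 22.6 kcal/mol in free energy (harmonic, 1 atm) above the separated molecules at ωB97M-V/def2-TZVP//B3LYP-D3(BJ)/def2-SVP in the gas phase. Going from electronic energy to free energy (harmonic, 1 atm) at B3LYP-D3(BJ)/def2-SVP in the gas phase raises the barrier, counted from the separated molecules, by 10.8 kcal/mol. Two further choices remain, the treatment of low modes and the standard state. The first choice brings a barrier of 23.5 kcal/mol in free energy (low modes after Grimme, 1 atm) above the separated molecules at ωB97M-V/def2-TZVP//B3LYP-D3(BJ)/def2-SVP in the gas phase. The second brings a barrier of 20.7 kcal/mol in free energy (harmonic, 1 M) above the separated molecules at ωB97M-V/def2-TZVP//B3LYP-D3(BJ)/def2-SVP in the gas phase. Both choices at once bring a barrier of 21.6 kcal/mol in free energy (low modes after Grimme, 1 M) above the separated molecules at ωB97M-V/def2-TZVP//B3LYP-D3(BJ)/def2-SVP in the gas phase.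

The kind of energy now stays fixed and the method changes, on unchanged geometries. On the geometries optimised at B3LYP-D3(BJ)/def2-SVP, the saddle point's and those of the minima on both sides, the barrier in electronic energy above the separated molecules in the gas phase comes to 7.9 kcal/mol at B3LYP-D3(BJ)/def2-SVP, 9.8 kcal/mol at B3LYP-D3(BJ)/def2-TZVP, 13.6 kcal/mol at M06-2X/def2-TZVP, 13.9 kcal/mol at ωB97X-D/def2-TZVP and 11.8 kcal/mol at ωB97M-V/def2-TZVP. Each of these can also be set against the level of the geometries. Going from B3LYP-D3(BJ)/def2-SVP to B3LYP-D3(BJ)/def2-TZVP//B3LYP-D3(BJ)/def2-SVP, in electronic energy in the gas phase, raises the barrier, counted from the separated molecules, by 1.9 kcal/mol. Then, going from B3LYP-D3(BJ)/def2-SVP to M06-2X/def2-TZVP//B3LYP-D3(BJ)/def2-SVP, in electronic energy in the gas phase, raises the barrier, counted from the separated molecules, by 5.7 kcal/mol. Finally, going from B3LYP-D3(BJ)/def2-SVP to ωB97X-D/def2-TZVP//B3LYP-D3(BJ)/def2-SVP, in electronic energy in the gas phase, raises the barrier, counted from the separated molecules, by 6.0 kcal/mol.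

What remains is where the step leads. The step has a reaction energy in electronic energy between the minima at the two ends of the path at B3LYP-D3(BJ)/def2-SVP in the gas phase that comes to -78.0 kcal/mol. The calculation finds a reaction energy in electronic energy between the minima at the two ends of the path at ωB97M-V/def2-TZVP//B3LYP-D3(BJ)/def2-SVP in the gas phase that comes to -86.3 kcal/mol. Next stands a reaction energy in electronic energy between the separate, relaxed molecules of the two sides at ωB97M-V/def2-TZVP//B3LYP-D3(BJ)/def2-SVP in the gas phase that comes to -92.2 kcal/mol. The blind forecast of -68.0 kcal/mol for the reaction energy in electronic energy between the separate, relaxed molecules of the two sides at ωB97M-V/def2-TZVP//B3LYP-D3(BJ)/def2-SVP in the gas phase lies 24.2 kcal/mol over the calculated value.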